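What could the forecaster see, and what not? It saw two drawn molecules, the bonds that change, and the method to be used; it saw no energy, no length and no bond order. The reaction is `C[C:5](=[CH:4]N)[CH3:9].C=[C:1]=[O:2]>>C=[C:1]([OH:2])[CH:4](N)[C:5](C)=[CH2:9]`, and partner A is `C[C:5]([CH3:9])=[CH:4]N`, which bears H9, C4, C5 and C9, and partner B is `C=[C:1]=[O:2]`, which bears C1 and O2. The drawn structures say this much: C4-C1 forms, O2-H9 forms, and C9-H9 breaks. C4-C5 and C1-O2 drop to single bonds, and C5-C9 rises to a double bond. C4 carries the amino group, and C1 is the middle carbon of the cumulated system. The six reacting atoms H9, C9, C5, C4, C1 and O2 close a ring at the transition state.

From these structures the forecaster reasoned that the amino group would make C4 a nucleophile (a mistake, since the nucleophilic carbon of an enamine is the far one, here C5) and that the cumulated carbonyl would make C1 an electrophile. It reasoned that the carbon-carbon bond should therefore run ahead of the hydrogen transfer. The new carbon-carbon contact was expected to be advanced but still unformed at the saddle point, and the bond from carbon to hydrogen was expected to be only somewhat stretched, since the forecaster thought the hydrogen transfer would lag. The forecaster judged the pairing of the two partners to be good and expected the reaction to release much energy, so it expected an easy climb. From those same two thoughts the forecaster concluded that the transition state would lie early on the path.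

What has to be known before anything else? Whether the stationary point is a true saddle point, and the optimised structure has a single imaginary frequency of 884i cm-1. How close have the two carbons come there? The geometry shows a C4-C1 distance of 1.70 Å at the transition state, set against a C4-C1 distance of 1.52 Å at the product end of the path. On this carbon-carbon contact, the blind forecast of 2.10 Å for C4-C1 at the transition state came out 0.40 Å too long. How far has the hydrogen left its carbon? The same geometry has a C9-H9 distance of 1.25 Å, where the starting value is a C9-H9 distance of 1.10 Å at the reactant end of the path. The blind forecast of 1.28 Å for C9-H9 at the transition state came out 0.03 Å too long, which counts as a hit.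

Which yardstick tells how far each bond has come? Here charges are IAO charges and bond orders are Wiberg bond orders in the IAO basis, at B3LYP-D3(BJ)/def2-SVP. By that yardstick C4-C1 stands at 71% of its change in bond order at the transition state, while C9-H9 stands at 39% of its change in bond order and O2-H9 stands at 33% of its change in bond order. The question of the whole ring is answered by an average: on average the three forming and breaking bonds stand at 48% of their change in bond order. As to where the saddle point lies on the path, the blind forecast that the transition state would be early does not hold: the transition state is central.

How high is the climb, and from where is it counted? The convention comes in at this point: energies are given in electronic energy at ωB97M-V/def2-TZVP//B3LYP-D3(BJ)/def2-SVP in the gas phase, unless something else is named, and a barrier is counted from the separated molecules. Does the height depend on the functional? A check with a second functional returns a 28.3 kcal/mol barrier in electronic energy above the separated molecules at M06-2X/def2-TZVP//B3LYP-D3(BJ)/def2-SVP in the gas phase. The value to be judged is a 27.7 kcal/mol barrier in electronic energy above the separated molecules at ωB97M-V/def2-TZVP//B3LYP-D3(BJ)/def2-SVP in the gas phase. For this height, the blind forecast of 17.0 kcal/mol for the barrier in electronic energy above the separated molecules at ωB97M-V/def2-TZVP//B3LYP-D3(BJ)/def2-SVP in the gas phase came out 10.7 kcal/mol too low.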